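`C[C:4](=[CH2:5])[C-:2](c1ccccc1F)[N+:6](C)=[CH2:3]`

C2 carries a 2-fluorophenyl group in `C[C:4](=[CH2:5])[C-:2](c1ccccc1F)[N+:6](C)=[CH2:3]` and a dimethoxymethyl group in `COC(OC)[C-:2]([C:4](C)=[CH2:5])[N+:6](C)=[CH2:3]`; everything else in the two reactants is alike. A methyl group sits on C4 and another on N6. The two steps are drawn as `C[C:4](=[CH2:5])[C-:2](c1ccccc1F)[N+:6](C)=[CH2:3]>>C[C:4]1=[C:2](c2ccccc2F)[N:6](C)[CH2:3][CH2:5]1` and `COC(OC)[C-:2]([C:4](C)=[CH2:5])[N+:6](C)=[CH2:3]>>COC(OC)[C:2]1=[C:4](C)[CH2:5][CH2:3][N:6]1C`.

Read along the chain, C3 is a methylene end double-bonded to N6, and C5 is a methylene end double-bonded to C4. C2 stands between N6 and C4, with the formal negative charge on C2 and the formal positive charge on N6. C3-C5 forms, so a ring closes. C2-C4 rises to a double bond, N6-C3 drops to a single bond and C4-C5 drops to a single bond.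

Where does the varied group stand relative to this change? It stands on neither end of the new bond. C2 is bonded to C4 and to N6, and those atoms hold C5 and C3. C2 takes on no new neighbour, yet its bond to C4 is one of those that change in the drawing.

How high is the barrier in each member, and what does the exchange of the group do to it? The setting, unless another is named: electronic energy, ωB97M-V/def2-TZVP//B3LYP-D3(BJ)/def2-SVP, the gas phase, with a barrier measured from the reactant at its lowest located minimum. For this pair, going from the dimethoxymethyl member to the 2-fluorophenyl member raises the barrier in electronic energy above the reactant at its lowest located minimum at ωB97M-V/def2-TZVP//B3LYP-D3(BJ)/def2-SVP in the gas phase by 1.8 kcal/mol, from 7.1 kcal/mol to 8.9 kcal/mol.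

Where on the path does the saddle point stand, and what do its reacting atoms look like? Bond orders are Wiberg bond orders in the IAO basis and charges are IAO charges, at B3LYP-D3(BJ)/def2-SVP. Along the path, the transition state is early in both members.

The atoms to ask about next are the two ends of the new bond, C3 and C5. What charge does each hold in the two members? In the calculation, the two members are about the same in the charge on C3 and the charge on C5, all at the transition state.

Where does each step end, once C3-C5 has closed the ring? For the two products, the reaction energy in electronic energy between the reactant and the product, each at its lowest located minimum at ωB97M-V/def2-TZVP//B3LYP-D3(BJ)/def2-SVP in the gas phase for the dimethoxymethyl member, -49.6 kcal/mol, and that for the 2-fluorophenyl member, -49.9 kcal/mol, are about the same.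

One comparison remains: the two barriers from the method that supplied the geometries. Here, the barrier in electronic energy above the reactant at its lowest located minimum at B3LYP-D3(BJ)/def2-SVP in the gas phase for the 2-fluorophenyl member, 10.5 kcal/mol, is higher than that for the dimethoxymethyl member, 7.5 kcal/mol.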